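As drawn in `COc1cccc([C:4]2=[CH:7][CH2:5][C:6](=O)[O:8][C@H:2]2C)c1>>COc1cccc(/[C:4]([CH:7]=[CH2:5])=[CH:2]/C)c1.O=[C:6]=[O:8]`, a methyl group and one hydrogen sit on C2, the ring oxygen O8 is its neighbour, and on the adjacent C4 sits an aryl ring that bears a methoxy group meta to the point of attachment. The step drawn here, read from left to right, is a retro-hetero-Diels-Alder loss of carbon dioxide from a 3,6-dihydro-2-pyranone to a diene.

The reactant `COc1cccc([C:4]2=[CH:7][CH2:5][C:6](=O)[O:8][C@H:2]2C)c1` is a six-membered ring with one oxygen among its atoms and one carbon-carbon double bond. C6 is the carbonyl carbon of the ring's ester group, bonded to O8, to the carbonyl oxygen and to the methylene carbon C5. C7 carries one hydrogen and stands between C5 and C4, with its double bond to C4. C2 is a stereocentre as drawn.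

On the way to the product side, C5-C6 breaks and C2-O8 breaks, and the ring is lost. No bond joins two atoms that were apart in the reactant. The new double bonds arise between atoms already bonded: C5-C7 rises to a double bond, C4-C2 rises to a double bond, and O8-C6 rises to a double bond, while C7-C4 drops to a single bond. One product is the diene `[CH2:5]=[CH:7]/[C:4](=[CH:2]\C)c1cccc(OC)c1`, an open chain running C5, C7, C4, C2, with a methylene end at C5, the aryl ring on C4 and the methyl group on C2. Its C4-C2 double bond is drawn with a defined configuration. The other product is carbon dioxide, `O=[C:6]=[O:8]`, in which C6 is bonded to O8 and to the oxygen that was the carbonyl oxygen.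

Electronic energies in the gas phase are used throughout; the geometries come from B3LYP-D3(BJ)/def2-SVP and stay the same at both levels; reaction energies are differences between the separate, relaxed molecules of the two sides. From B3LYP/def2-SVP to B3LYP-D3(BJ)/def2-SVP this step's reaction energy goes from 1.4 kcal/mol to 5.8 kcal/mol; that is a shift of +4.4 kcal/mol. Over 492 counted steps of this class, shifts run from +3.6 kcal/mol to +5.9 kcal/mol in eight cases of ten, with a median of +4.3 kcal/mol; among those counted, this step lies inside that span. As to a further step of the class, its reaction energy at B3LYP/def2-SVP plus 4.3 kcal/mol stands for the one at B3LYP-D3(BJ)/def2-SVP, with a margin of 1.6 kcal/mol (how far the span above reaches from its median); it is the shift's spread that the margin measures: how near either level comes to the true value is another matter. This step by the rule: 1.4 kcal/mol plus 4.3 kcal/mol comes to 5.7 kcal/mol; at B3LYP-D3(BJ)/def2-SVP the calculation gives 5.8 kcal/mol, 0.1 kcal/mol away, inside the margin.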